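Student: How far does the barrier of this ring closure depend on the level at which it is evaluated?

Tutor: Let us begin with the molecule itself, `C/[N:2]=[C:4](N)\[C:6](O)=[CH:1]/C`. N2 carries a methyl group and is doubly bonded to C4. C4 bears an amino group and is joined by a single bond to C6. C6 bears a hydroxyl group and is doubly bonded to C1, which holds a methyl group and one hydrogen. The reacting atoms N2, C4, C6 and C1 thus make a chain with a double bond at each end. In the product `C[N:2]1[C:4](N)=[C:6](O)[CH:1]1C` the ends of that chain are joined. C1-N2 forms. C6-C1 drops to a single bond, C4-C6 rises to a double bond, and C4-N2 drops to a single bond. At the saddle point the reacting atoms form a ring of four atoms.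

The saddle point and the minima on both sides of it were optimised at B3LYP-D3(BJ)/def2-SVP; every other level is a single point on those structures. Before any energy, the convention: unless something else is named, an energy here is an electronic energy at B3LYP-D3(BJ)/def2-SVP in the gas phase, and a barrier is counted from the minimum at the reactant end of the path.

What is open, then? How high is the barrier at the level of the geometries? What does each of the three other levels do to it, and by how much?

Take the shifts one level at a time, starting with the same method stripped of its D3(BJ) term. There, in electronic energy in the gas phase, the change from B3LYP-D3(BJ)/def2-SVP to B3LYP/def2-SVP//B3LYP-D3(BJ)/def2-SVP moves the barrier, counted from the minimum at the reactant end of the path, by 0.2 kcal/mol, which counts as about the same. For the next level, in electronic energy in the gas phase, the change from B3LYP-D3(BJ)/def2-SVP to M06-2X/def2-TZVP//B3LYP-D3(BJ)/def2-SVP raises the barrier, counted from the minimum at the reactant end of the path, by 4.6 kcal/mol. For the third, in electronic energy in the gas phase, the change from B3LYP-D3(BJ)/def2-SVP to ωB97M-V/def2-TZVP//B3LYP-D3(BJ)/def2-SVP raises the barrier, counted from the minimum at the reactant end of the path, by 2.3 kcal/mol.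

Now the barriers themselves, in the same order of levels: keeping the structures of the saddle point and of the minima on both sides as B3LYP-D3(BJ)/def2-SVP gave them, the barrier in electronic energy above the minimum at the reactant end of the path in the gas phase is 62.6 kcal/mol at B3LYP-D3(BJ)/def2-SVP, 62.4 kcal/mol at B3LYP/def2-SVP, 67.2 kcal/mol at M06-2X/def2-TZVP and 64.9 kcal/mol at ωB97M-V/def2-TZVP.

The reaction energies deserve a paragraph of their own. At the level of the geometries the closure comes with a 25.0 kcal/mol reaction energy in electronic energy between the minima at the two ends of the path at B3LYP-D3(BJ)/def2-SVP in the gas phase. The first single point gives a 23.9 kcal/mol reaction energy in electronic energy between the minima at the two ends of the path at B3LYP/def2-SVP//B3LYP-D3(BJ)/def2-SVP in the gas phase. Next stands a 23.4 kcal/mol reaction energy in electronic energy between the minima at the two ends of the path at M06-2X/def2-TZVP//B3LYP-D3(BJ)/def2-SVP in the gas phase. The remaining level yields a 22.6 kcal/mol reaction energy in electronic energy between the minima at the two ends of the path at ωB97M-V/def2-TZVP//B3LYP-D3(BJ)/def2-SVP in the gas phase.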